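The groups at the reacting atoms can be read straight off the drawing: `C[S:6]C1CC1.Fc1ccc([C:4](=[O:8])[O:7][OH:5])cc1>>C[S@:6](C1CC1)=[O:5].Fc1ccc([C:4]([OH:8])=[O:7])cc1`. Two molecules stand on the left. The sulfide `C[S:6]C1CC1` has its sulfur, S6, between two carbons, with a methyl group on one side and a cyclopropyl group on the other. That cyclopropyl ring has three carbons. S6 bears no hydrogen and no oxygen. The peracid `[O:8]=[C:4]([O:7][OH:5])c1ccc(F)cc1` carries a chain of two oxygens on its carbonyl carbon. C4 holds the doubly bonded O8, the singly bonded O7 and a carbon of a benzene ring. O7 is joined to O5, and O5 carries H5, the one hydrogen among the reacting atoms. The benzene ring bears a fluorine on the carbon opposite the one attached to C4.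

On the right stand the sulfoxide `C[S@@:6](=[O:5])C1CC1` and the carboxylic acid `[O:7]=[C:4]([OH:8])c1ccc(F)cc1`. S6 now holds O5 beside its methyl and cyclopropyl groups, and the drawing gives this sulfur a defined configuration. C4 still holds the benzene ring with its fluorine, now with O7 doubly bonded and with O8 carrying the former H5.

As drawn, from left to right, this step is an oxidation of a sulfide or thiophene at sulfur by a peracid.

Now follow the atoms through. O5 is the oxygen that travels: it starts on O7 and ends on S6. The new bond S6-O5 forms, and the O5-O7 bond breaks. H5 moves as well. The O5-H5 bond breaks, and the new bond H5-O8 forms, on the oxygen that is the carbonyl oxygen of the peracid. O5 thus begins with two neighbours, O7 and H5, and ends with one, S6. The two carbon-oxygen bonds at C4 exchange their roles: O7-C4 rises to a double bond, and C4-O8 drops to a single bond. O7 ends bound to C4 alone, while O8 stays on C4 and takes on H5. The bonds to the methyl group and the cyclopropyl ring stay as drawn, and so do those of the benzene ring and its fluorine. Two bonds form, two break and two change order, all in the same step, and the atoms taking part are S6, O5, O7, C4, O8 and H5.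

How far a bond has come means the share that it has made of its change in Wiberg bond order between the path's two ends; energies are electronic, at B3LYP-D3(BJ)/def2-SVP, in the gas phase, counted from the complex of the two partners. 10.8 kcal/mol is the barrier, -44.6 kcal/mol the reaction energy. At the saddle point S6-O5 measures 2.22 Å (bond order 0.40), H5-O8 measures 1.71 Å (bond order 0.12), O5-H5 measures 1.00 Å (bond order 0.74) and O5-O7 measures 1.77 Å (bond order 0.56). 22%: so far, on the mean, the four forming and breaking bonds have come at the saddle point; over 74 steps of the class, computed alike, the median is 26%, and the middle eight tenths run from 22% to 32%: this step lies at the lower edge of that span, within a point of its end. Cut in two at their median reaction energy, -41.7 kcal/mol, these steps part so: the more downhill half has its saddle points at a median of 24%, the other half at 28%: in this class the bonds have come less far at the saddle points of the more downhill steps; this step is of the more downhill half. Its class beside two others computed alike, in the order of their median reaction energies; each gives that median and the median of how far the bonds have come at the saddle points: this step's own class, 74 steps: -41.7 kcal/mol, 26%; 91 steps of the kind a [4+2] cycloaddition of an alpha-oxoketene with a carbonyl compound to a 1,3-dioxin-4-one: -23.1 kcal/mol, 24%; 40 steps of the kind an uncatalysed transfer of two hydrogens from an alcohol to a carbonyl group: +5.8 kcal/mol, 51%. Eight of ten or more of the steps of this step's class keep within 6 points of its median; allow for as much on a next step of the class; less far the more downhill that next step is. Oxidised sulfur needs a larger basis than def2-SVP. On the same geometries the more reliable ωB97M-V/def2-TZVP gives this step a reaction energy of -54.7 kcal/mol. At ωB97M-V/def2-TZVP the median reaction energy for this step's class would be about -52 kcal/mol in place of -41.7 kcal/mol.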